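`COC[C:2]#[N+:8][S-:3].FC(F)(F)[C:1]#[CH:7]>>COC[c:2]1[n:8][s:3][c:1](C(F)(F)F)[cH:7]1`

`Fc1cc(F)cc([C:2]#[N+:8][S-:3])c1.FC(F)(F)[C:1]#[CH:7]>>Fc1cc(F)cc(-[c:2]2[n:8][s:3][c:1](C(F)(F)F)[cH:7]2)c1`

Each of the two reactions drawn here, read from left to right, is a 1,3-dipolar cycloaddition of a nitrile sulfide to an alkyne.

One swap between the two drawings: the group on C2. In the methoxymethyl member, C2 carries a methylene carbon, and that carbon carries a methoxy oxygen. In the 3,5-difluorophenyl member, C2 carries a phenyl ring directly, with a fluorine on each of the two meta positions. C2 gains a bond in this reaction: the varied group sits directly on a reacting atom, and the methoxy oxygen and the two fluorines stand further off.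

Each nitrile sulfide has the chain C2, N8, S3. C2 is triple-bonded to N8, which has a formal plus charge, and S3, attached to N8, has a formal minus charge. The partner in both members is trifluoropropyne: C1 carries the trifluoromethyl group, C7 carries the hydrogen, and a triple bond joins them.

Two bonds form, C2-C7 and S3-C1, and no bond breaks. C2-N8 and C7-C1, drawn triple in the reactants, are ring bonds in the products.

The products are isothiazoles: each has a five-membered ring with a sulfur and a nitrogen next to each other. Around that ring the atoms run C2, N8, S3, C1, C7. The trifluoromethyl group stays on C1, the hydrogen on C7 and the varied group on C2.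

The geometries come from B3LYP-D3(BJ)/def2-SVP for both levels; at 1.0 kcal/mol or less a gap counts as too close to call; the barriers are told in electronic energy, in the gas phase; either member's barrier starts from the separated molecules.

At M06-2X/def2-TZVP the calculation gives 6.2 kcal/mol for the methoxymethyl member and 9.2 kcal/mol for the 3,5-difluorophenyl member, a gap of 3.0 kcal/mol with the methoxymethyl member as the lower.

At ωB97M-V/def2-TZVP one finds a barrier of 5.4 kcal/mol for the methoxymethyl member and of 7.8 kcal/mol for the 3,5-difluorophenyl member: the methoxymethyl member has the lower one, by 2.4 kcal/mol.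

Between M06-2X/def2-TZVP and ωB97M-V/def2-TZVP the two barriers move by -0.8 kcal/mol (the methoxymethyl member) and -1.4 kcal/mol (the 3,5-difluorophenyl member); taken as the 3,5-difluorophenyl member's barrier less the methoxymethyl member's, the gap is +3.0 kcal/mol at M06-2X/def2-TZVP and +2.4 kcal/mol at ωB97M-V/def2-TZVP, a move of 0.6 kcal/mol.

Among 363 counted pairs that 281 reactions of the class form, a gap moves by 0.1 kcal/mol in the median where a barrier moves by 1.9 kcal/mol (sizes alone), and by 0.4 kcal/mol or less in eight pairs of ten; counted over the 131 pairs whose gap is called at M06-2X/def2-TZVP: the same order at ωB97M-V/def2-TZVP in 108, the other order in none, too close to call in 23; the count holds this pair too.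

For a further pair of this class, the estimate of the gap at ωB97M-V/def2-TZVP is the gap at M06-2X/def2-TZVP, to within 0.4 kcal/mol in eight cases of ten; the barriers themselves move at least twice as far: 1.9 kcal/mol in the median against 0.1 kcal/mol; how true either level is lies outside these numbers.

The gap of this pair moves by 0.6 kcal/mol, which lies beyond the 0.4 kcal/mol of eight in ten; the pair's order holds: the methoxymethyl member has the lower barrier at M06-2X/def2-TZVP and at ωB97M-V/def2-TZVP.

How often such an estimate holds was counted on some computed cases of the class; for further cases it may hold less often.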